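`C[SiH:1](C)[CH2:2][C:9](c1cccc(C#N)c1)=[O:4]>>C[SiH:1](C)[O:4][C:9](c1cccc(C#N)c1)=[CH2:2]`

`C[SiH:1](C)[CH2:2][CH:9]=[O:4]>>C[SiH:1](C)[O:4][CH:9]=[CH2:2]`

Taken from left to right as drawn, each of the two reactions is a 1,3-shift of a silyl group from carbon to oxygen.

The single change between the two structures is the group on C9: a 3-cyanophenyl group in the 3-cyanophenyl member, a hydrogen atom in the hydrogen member. On the left-hand side of each reaction stands a carbonyl compound: C9 is double-bonded to O4 and single-bonded to the methylene carbon C2, and C2 carries a dimethylsilyl group through Si1, which bears two methyl groups and one hydrogen atom. On the right-hand side stands a silyl enol ether, with the silyl group on O4 and C2 as a terminal methylene group. The right-hand side has the new bond Si1-O4, and Si1-C2 is lost. C2-C9 rises to a double bond, and C9-O4 drops to a single bond. On both sides of both reactions the varied group stands directly on C9, an atom whose bonds to C2 and O4 change, and C9 is next to C2 and O4, the two atoms between which Si1 changes its place. In the 3-cyanophenyl member a ring carbon is bonded to C9, and the cyano group stands further off, meta to that ring carbon.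

Only the kind of energy changes; level and medium stay B3LYP-D3(BJ)/def2-SVP and the gas phase; right-hand side less left-hand side, taken between the reactant and the product, each at its lowest located minimum: that is either member's reaction energy; lower means more negative or less positive, and a lower member is named only where the two differ by more than 1.0 kcal/mol; the structures of reactants and products were optimised once, at B3LYP-D3(BJ)/def2-SVP, and their harmonic frequencies come from that level too; zero-point correction means adding, for each molecule, the energy that its harmonic vibrations keep at absolute zero.

For the reaction energy in electronic energy the calculation returns -7.3 kcal/mol for the 3-cyanophenyl member and -9.5 kcal/mol for the hydrogen member: the hydrogen member is lower in reaction energy by 2.2 kcal/mol.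

In the zero-point-corrected energy the 3-cyanophenyl member shows a reaction energy of -7.4 kcal/mol, the hydrogen member one of -9.1 kcal/mol: the hydrogen member is lower in reaction energy by 1.7 kcal/mol.

Subtracting the 3-cyanophenyl member's reaction energy from the hydrogen member's gives the energy of a formal exchange: the hydrogen member's reaction forwards, the 3-cyanophenyl member's backwards.

On going from electronic energy to the zero-point-corrected energy the reaction energy of the 3-cyanophenyl member shifts by -0.1 kcal/mol, the one of the hydrogen member by +0.4 kcal/mol; with its sign, the difference is -2.2 kcal/mol before and -1.7 kcal/mol after the change, 0.5 kcal/mol apart.

For 196 counted pairs from 185 reactions of the class, one reaction energy shifts by 0.2 kcal/mol and a pair's difference by 0.2 kcal/mol (median sizes); in eight pairs out of ten the difference changes by 0.4 kcal/mol at most; a lower member can be named in electronic energy in 145 pairs: in the zero-point-corrected energy the same member is lower in 143, the other in none, and the call is too close in 2; this pair was itself counted for the class.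

If a pair is a new one of this class, estimate the difference in the zero-point-corrected energy by the one in electronic energy; eight times out of ten the two lie within 0.4 kcal/mol; in 143 of the 145 ranked pairs the lower member stays the same; single reaction energies are shifted no more than differences in this class: 0.2 kcal/mol against 0.2 kcal/mol in the median; the 0.4 kcal/mol reflects how the differences scatter, not how accurate the harmonic treatment is.

The rule, applied to this pair, misses by 0.5 kcal/mol, outside the 0.4 kcal/mol allowed; and the hydrogen member keeps the lower reaction energy from electronic energy to the zero-point-corrected energy.

How often such an estimate holds was counted on some computed cases of the class; for further cases it may hold less often.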